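Start with what the drawing settles. Methanol, `[CH3:3][OH:8]`, meets the imine `CC(C)(C)C/[CH:4]=[N:2]/C`, and the whole step is `[CH3:3][OH:8].CC(C)(C)C/[CH:4]=[N:2]/C>>[CH2:3]=[O:8].CC(C)(C)C[CH2:4][NH:2]C`. H3 moves from C3 to C4, and H8 moves from O8 to N2. C3-O8 rises to a double bond and C4-N2 drops to a single bond. The one change appears in the second imine, `C/[N:2]=[CH:4]/CC(F)(F)F`, where a trifluoromethyl group replaces the tert-butyl group. In both members that group stands on the methylene carbon bonded to C4, and it touches no reacting atom.

What should a change this remote do? The forecaster pictured H3 arriving at C4 as a hydride-like particle. The forecaster judged this motion to be the decisive one. The forecaster reasoned that the trifluoromethyl group would stabilise the charge developing there and make C4 a better acceptor. It reasoned that the tert-butyl group would do the opposite. The forecaster expected the trifluoromethyl group to weaken the basicity of N2, but it argued that the gain at C4 should count for more. The forecaster expected the trifluoromethyl member to have the lower barrier, and it named a size for the gap.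

Unless something else is named, an energy here is an electronic energy at ωB97M-V/def2-TZVP on geometries from B3LYP-D3(BJ)/def2-SVP in the gas phase, and a barrier is counted from the separated molecules. The blind forecast that the trifluoromethyl member would have the lower barrier does not hold: the barrier in electronic energy above the separated molecules at ωB97M-V/def2-TZVP//B3LYP-D3(BJ)/def2-SVP in the gas phase for the trifluoromethyl member, 30.9 kcal/mol, is higher than that for the tert-butyl member, 29.8 kcal/mol. The blind forecast of 2.0 kcal/mol for the gap by which the trifluoromethyl member would lie below the other, both barriers taken in electronic energy above the separated molecules at ωB97M-V/def2-TZVP//B3LYP-D3(BJ)/def2-SVP in the gas phase, came out 3.1 kcal/mol too large. The figure to carry forward is this: the barrier in electronic energy above the separated molecules at ωB97M-V/def2-TZVP//B3LYP-D3(BJ)/def2-SVP in the gas phase of the trifluoromethyl member lies 1.1 kcal/mol above that of the tert-butyl member.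

What do the two transition states look like? Bond orders are Wiberg bond orders in the IAO basis, at B3LYP-D3(BJ)/def2-SVP. The transition state is central in both members. Does anything differ at C4, where the group stands closest, or at N2? The two members are about the same in the H3-C4 distance, the H8-N2 distance, the H3-C3 distance, the share of its change in bond order that H3-C4 has made, the share of its change in bond order that H8-N2 has made and the share of its change in bond order that H3-C3 has made, all at the transition state. Bond by bond, the calculation has 1.53 Å for H3-C4 and 1.12 Å for H8-N2 and 1.28 Å for H3-C3 and 1.41 Å for O8-H8 at the transition state of the tert-butyl member. Its partner structure has 1.53 Å for H3-C4 and 1.15 Å for H8-N2 and 1.28 Å for H3-C3 and 1.35 Å for O8-H8 at the transition state of the trifluoromethyl member.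

What of O8-H8, the one breaking bond outside that list? O8-H8 at the transition state of the trifluoromethyl member, 1.35 Å, is shorter than that bond at the transition state of the tert-butyl member, 1.41 Å. How far has it come in bond order? O8-H8 stands at 68% of its change in bond order at the transition state of the tert-butyl member, and O8-H8 stands at 63% of its change in bond order at the transition state of the trifluoromethyl member.

How do the bonds stand against one another inside each member? On the side of H8, at the transition state of the tert-butyl member, O8-H8 and H8-N2 are about equally far along, and O8-H8 and H8-N2 are about equally far along at the transition state of the trifluoromethyl member. On the side of H3, H3-C3 and H3-C4 are about equally far along at the transition state of the tert-butyl member, and at the transition state of the trifluoromethyl member, H3-C3 and H3-C4 are about equally far along. Setting the two transfers against each other, at the transition state of the tert-butyl member, H3-C4 is less advanced than H8-N2, and at the transition state of the trifluoromethyl member, H8-N2 is further along than H3-C4.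

Where does the step end? The products are `C=O` with the amine `CNCCC(C)(C)C` or `CNCCC(F)(F)F`. The reaction energy in electronic energy between the separate, relaxed molecules of the two sides at ωB97M-V/def2-TZVP//B3LYP-D3(BJ)/def2-SVP in the gas phase for the tert-butyl member, 2.5 kcal/mol, is higher than that for the trifluoromethyl member, -0.4 kcal/mol.

One check remains for a sceptic: does the comparison of barriers depend on the energy method? The barrier in electronic energy above the separated molecules at B3LYP-D3(BJ)/def2-SVP in the gas phase for the tert-butyl member, 19.0 kcal/mol, and that for the trifluoromethyl member, 19.7 kcal/mol, are about the same.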